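Which atoms does the step `CC(=O)/[CH:2]=[N+:6](/C)[CH2-:9].NC(=O)[CH:1]=[CH2:5]>>CC(=O)[C@H:2]1[N:6](C)[CH2:9][CH2:5][C@@H:1]1C(N)=O` join, and what sits at them?

An acetyl group sits on C2 of the ylide `[CH2-]/[N+](C)=C\C(C)=O`, and a carbamoyl group sits on C1 of the alkene `C=CC(N)=O`. As drawn, from left to right, this step is a 1,3-dipolar cycloaddition of an azomethine ylide to an alkene.

Beside its acetyl group, C2 carries one hydrogen and is double-bonded to N6. N6 bears a methyl group and the formal positive charge, and it is singly bonded to C9, a methylene carbon with the formal negative charge. In the alkene, C1 carries one hydrogen beside its carbamoyl group and is double-bonded to C5, a methylene end.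

The product `CC(=O)[C@@H:2]1[C@@H:1](C(N)=O)[CH2:5][CH2:9][N:6]1C` holds a five-membered ring of four carbons and one nitrogen, and it carries no formal charge. On its side two bonds are new: C2-C1 forms and C9-C5 forms. No bond is gone outright. C1-C5 drops to a single bond, and the carbon-nitrogen double bond at C2 is a single bond in the product. The acetyl and carbamoyl groups stand on neighbouring ring carbons, C2 and C1, each with one hydrogen and each a stereocentre as drawn. C9 and C5 are adjacent methylene groups of the ring.

Only the level of the energy changes: the geometries are those of B3LYP-D3(BJ)/def2-SVP; by reaction energy is meant the difference between the separate, relaxed molecules of the two sides; the energies are electronic, in the gas phase. For this step the calculation gives a reaction energy of -56.3 kcal/mol at B3LYP-D3(BJ)/def2-SVP and of -47.9 kcal/mol at B3LYP-D3(BJ)/def2-TZVP: the reaction energy shifts by +8.4 kcal/mol. For this class (449 counted steps), the shift has its median at +6.7 kcal/mol; +5.9 kcal/mol to +8.0 kcal/mol holds eight of ten; this step is among those counted and lies over that span. For a further step of this class, its reaction energy at B3LYP-D3(BJ)/def2-SVP plus 6.7 kcal/mol stands for the one at B3LYP-D3(BJ)/def2-TZVP, allowing 1.3 kcal/mol, that span's farthest reach from its median; the margin is on the shift between the two levels alone, not on how accurate either level is. This step by the rule: -56.3 kcal/mol plus 6.7 kcal/mol comes to -49.6 kcal/mol; the value computed at B3LYP-D3(BJ)/def2-TZVP is -47.9 kcal/mol, a gap of 1.7 kcal/mol, outside the margin. For steps of this kind the more reliable ωB97M-V/def2-TZVP puts the reaction energy about 14 kcal/mol lower than B3LYP-D3(BJ)/def2-TZVP does, which would make it about -62 kcal/mol for this step.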